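`C/[N+:4]([CH2-:7])=[CH:2]\C#N.C[CH:8]=[CH2:9]>>C[N:4]1[CH2:7][C@@H:8](C)[CH2:9][C@@H:2]1C#N`

`C/[N+:4]([CH2-:7])=[CH:2]\C#N.CC(=O)N[CH:8]=[CH2:9]>>CC(=O)N[C@@H:8]1[CH2:7][N:4](C)[C@@H:2](C#N)[CH2:9]1`

The two reactions shown share their class: either one, taken from left to right as drawn, is a 1,3-dipolar cycloaddition of an azomethine ylide to an alkene.

The same azomethine ylide stands on the left-hand side of the methyl member and of the acetamido member: N4 carries a positive formal charge and a methyl group, C7 is a methylene carbon with a negative formal charge, and C2 carries the cyano group and is double-bonded to N4. Its partner on that side is an alkene in which C8 is double-bonded to the terminal methylene carbon C9. The right-hand side of each reaction is a single uncharged molecule with a five-membered ring that contains one nitrogen. Two bonds are new there: C2-C9 and C7-C8. C9-C8 drops to a single bond, and the carbon-nitrogen double bond of the ylide is a single bond on the right-hand side, where the formal charges are gone. The one group changed is the substituent on C8: a methyl group in the methyl member, and an acetamido group, attached through its nitrogen, in the acetamido member. On each side the group stands directly on an atom whose bonds change: on the alkene carbon C8 at the left, and on the ring carbon C8, now bonded to C7, at the right.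

The level B3LYP-D3(BJ)/def2-SVP and electronic energy are common to the four reaction energies; in the solvent model no structure is relaxed again: reactants and products stand as optimised in the gas phase; both reaction energies are defined alike: the difference between the separate, relaxed molecules of the two sides, with the left-hand side subtracted; a difference of 1.0 kcal/mol or less is too close to call; above that, the lower reaction energy is the more negative or less positive one.

The reaction energies in the gas phase are -56.7 kcal/mol (the methyl member) and -51.9 kcal/mol (the acetamido member): the methyl member is lower in reaction energy by 4.8 kcal/mol.

Taken in a conductor-like polarizable continuum model of toluene, the reaction energy is -54.3 kcal/mol in the methyl member's case and -49.7 kcal/mol in the acetamido member's: a difference of 4.6 kcal/mol, and the methyl member lies lower.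

The acetamido member's reaction energy less the methyl member's equals the energy of an exchange on paper, in which the acetamido member's reaction runs forwards and the methyl member's backwards.

Putting the conductor-like model of toluene in place of the gas phase shifts the methyl member's reaction energy by +2.4 kcal/mol and the acetamido member's by +2.2 kcal/mol: the difference goes from +4.8 kcal/mol to +4.6 kcal/mol, a change of 0.2 kcal/mol.

For 381 pairs from 354 reactions of the class, by size, reaction energies shift by 2.3 kcal/mol in the median and differences change by 0.3 kcal/mol; eight in ten differences change by no more than 0.5 kcal/mol; a lower member is named in the gas phase in 298 pairs; in the conductor-like model of toluene that member stays lower in 288, gives way in none, and the call is too close in 10; this pair was itself counted.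

Given a further pair from this class, take the difference in the conductor-like model of toluene to be its value in the gas phase: within 0.5 kcal/mol of that value eight times out of ten; the ranking is kept in 288 of 298 ranked pairs; the 0.3 kcal/mol of a difference compares with 2.3 kcal/mol for a reaction energy on its own: at least double; the counts compare one setting with the other and give no verdict on the continuum model.

This pair's own difference changes by 0.2 kcal/mol between the two settings, within the rule's 0.5 kcal/mol; in the gas phase as in the conductor-like model of toluene, the lower reaction energy belongs to the methyl member.

How often such an estimate holds was counted on some computed cases of the class; for further cases it may hold less often.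

On the same geometries the more reliable ωB97M-V/def2-TZVP gives gas-phase reaction energies of -64.1 kcal/mol for the methyl member and -60.4 kcal/mol for the acetamido member.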